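`C[C:1](=O)[OH:4].[H]/N=[CH:3]/[NH2:7]`

Look at the ring in which the bonds change: at the saddle point the reacting atoms C1, O4, C3 and N7 form a ring of four atoms. You can read the rest straight off the structures. The acid `C[C:1](=O)[OH:4]` carries its hydroxyl oxygen O4 on the carbonyl carbon C1. Its partner `[H]/N=[CH:3]/[NH2:7]` carries the amino nitrogen N7 on the imine carbon C3. What is swapped? The two groups trade their carbons: C1-N7 forms and O4-C3 forms, while C1-O4 breaks and N7-C3 breaks. That leaves `CC(N)=O` and `[H]/N=C/O`, and the whole step is written `C[C:1](=O)[OH:4].[H]/N=[CH:3]/[NH2:7]>>C[C:1](=O)[NH2:7].[H]/N=[CH:3]/[OH:4]`.

Now you need an energy, and with it a convention: what follows is electronic energy at B3LYP-D3(BJ)/def2-SVP in the gas phase wherever nothing else is named, with each barrier counted from the separated molecules. The saddle point and the minima on both sides were optimised at that level, and every other level is a single point on those same structures.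

Two questions are open. What does the barrier do when you take it to another level? And how high does it then stand at each of them?

Take the shifts to begin with, one level after the other. For the M06-2X single points, set against B3LYP-D3(BJ)/def2-SVP, M06-2X/def2-TZVP//B3LYP-D3(BJ)/def2-SVP raises the barrier, counted from the separated molecules, by 4.0 kcal/mol, both in electronic energy in the gas phase. For the other set of single points, set against B3LYP-D3(BJ)/def2-SVP, ωB97M-V/def2-TZVP//B3LYP-D3(BJ)/def2-SVP raises the barrier, counted from the separated molecules, by 2.5 kcal/mol, both in electronic energy in the gas phase.

And the reaction energy of the swap? At the geometry's own level the calculation finds a 1.2 kcal/mol reaction energy in electronic energy between the separate, relaxed molecules of the two sides at B3LYP-D3(BJ)/def2-SVP in the gas phase. The next level returns a 1.2 kcal/mol reaction energy in electronic energy between the separate, relaxed molecules of the two sides at M06-2X/def2-TZVP//B3LYP-D3(BJ)/def2-SVP in the gas phase. The third one yields a 1.3 kcal/mol reaction energy in electronic energy between the separate, relaxed molecules of the two sides at ωB97M-V/def2-TZVP//B3LYP-D3(BJ)/def2-SVP in the gas phase.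

Now the barriers themselves, in the same order of levels: with the saddle point and the minima on both sides kept as optimised at B3LYP-D3(BJ)/def2-SVP, the barrier in electronic energy above the separated molecules in the gas phase comes to 57.5 kcal/mol at B3LYP-D3(BJ)/def2-SVP, 61.5 kcal/mol at M06-2X/def2-TZVP and 60.0 kcal/mol at ωB97M-V/def2-TZVP.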